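Question: for the hydrogen shift `Oc1n[o:6][cH:2][cH:5]1>>OC1=[C+:5][CH2:2][O:6][N-]1`, how does the computed barrier depend on the level at which the energy is evaluated?

Answer. The reactant `Oc1[cH:5][cH:2][o:6]n1` is a five-membered ring that holds a ring oxygen, O6, next to a ring nitrogen. C2 is bonded to O6 and to C5 and carries one hydrogen of its own. C5 carries H5 and is bonded on its other side to the carbon that bears the hydroxyl group. In the product `OC1=[C+:5][CH2:2][O:6][N-]1` the former H5 stands on C2, which is now a methylene carbon. C5 is left with a formal positive charge, and the ring nitrogen is drawn with a formal negative charge. The bond C5-H5 breaks and the bond C2-H5 forms, so the hydrogen moves between two neighbouring carbons. At the saddle point C2, C5 and H5 make up a three-membered ring of reacting atoms, and O6 lies outside it.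

The saddle point and the minima on both sides of it were optimised once; every other level is a single point on those geometries. What is open is this: how high is the barrier at each level, what does the dispersion term do to it, and how far does each number stand from that of the geometry's own level?

As a convention for the energies, the level is B3LYP-D3(BJ)/def2-SVP in the gas phase and the energies are given in electronic energy, unless something else is named; a barrier is counted from the minimum at the reactant end of the path. For the barriers, on the geometries optimised at B3LYP-D3(BJ)/def2-SVP, the saddle point's and those of the minima on both sides, the barrier in electronic energy above the minimum at the reactant end of the path in the gas phase comes to 80.4 kcal/mol at B3LYP-D3(BJ)/def2-SVP, 80.4 kcal/mol at B3LYP/def2-SVP, 80.4 kcal/mol at M06-2X/def2-TZVP and 77.5 kcal/mol at ωB97M-V/def2-TZVP.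

The reaction energies come next. The optimisation level yields a reaction energy of 76.4 kcal/mol in electronic energy between the minima at the two ends of the path at B3LYP-D3(BJ)/def2-SVP in the gas phase. With the dispersion term left out, the result is a reaction energy of 76.4 kcal/mol in electronic energy between the minima at the two ends of the path at B3LYP/def2-SVP//B3LYP-D3(BJ)/def2-SVP in the gas phase. The next single point gives a reaction energy of 79.1 kcal/mol in electronic energy between the minima at the two ends of the path at M06-2X/def2-TZVP//B3LYP-D3(BJ)/def2-SVP in the gas phase. The remaining single point gives a reaction energy of 75.7 kcal/mol in electronic energy between the minima at the two ends of the path at ωB97M-V/def2-TZVP//B3LYP-D3(BJ)/def2-SVP in the gas phase.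

Now the shifts, in the same order of levels. At B3LYP-D3(BJ)/def2-SVP, in electronic energy, the D3(BJ) dispersion term moves the barrier, counted from the minimum at the reactant end of the path, by 0.0 kcal/mol, which counts as about the same. Going from B3LYP-D3(BJ)/def2-SVP to M06-2X/def2-TZVP//B3LYP-D3(BJ)/def2-SVP, in electronic energy in the gas phase, moves the barrier, counted from the minimum at the reactant end of the path, by 0.0 kcal/mol, which counts as about the same. Going from B3LYP-D3(BJ)/def2-SVP to ωB97M-V/def2-TZVP//B3LYP-D3(BJ)/def2-SVP, in electronic energy in the gas phase, lowers the barrier, counted from the minimum at the reactant end of the path, by 2.9 kcal/mol.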